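`C=C[C:5]#[N+:9][O-:3].COC[C:4](C(F)F)=[O:1]>>C=C[C:5]1=[N:9][O:3][C@@:4](COC)(C(F)F)[O:1]1`

`[CH:5]#[N+:9][O-:3].COC[C:4](C(F)F)=[O:1]>>COC[C@@:4]1(C(F)F)[O:3][N:9]=[CH:5][O:1]1`

As drawn, from left to right, either reaction is a 1,3-dipolar cycloaddition of a nitrile oxide to a carbonyl group.

What stays the same in both reactions is the ketone. Its carbonyl carbon C4 carries a methoxymethyl group and a difluoromethyl group, and its carbonyl oxygen is O1. The other partner in each reaction is a nitrile oxide, a three-atom chain of C5, N9 and O3: C5 is triple-bonded to N9, N9 carries a plus charge and O3 a minus charge. The bond work as drawn is the same for the vinyl member and the hydrogen member. Two bonds form, C5-O1 and O3-C4. No bond breaks outright: C5-N9 goes from triple to double, and O1-C4 drops to a single bond. The one group that is changed sits on C5, an atom that gains a new bond. The vinyl member has a vinyl group there, two carbons joined by a double bond that is drawn alike on both sides, and the hydrogen member has a plain hydrogen. Each product is a ring of five atoms, running O1, C5, N9, O3, C4. C5 and N9 are double-bonded in it, and C4 holds both ring oxygens along with its two side groups. C5 keeps its vinyl group in the vinyl member's product and its hydrogen in the hydrogen member's.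

No lower barrier is named where the two lie within 1.0 kcal/mol; every barrier below is an electronic energy in the gas phase; the zero of both barriers is the separated molecules; each structure is the one optimised at B3LYP-D3(BJ)/def2-SVP, whatever the level of its energy.

The vinyl member's barrier stands at 4.9 kcal/mol and the hydrogen member's at 10.3 kcal/mol at B3LYP-D3(BJ)/def2-SVP; the gap is 5.4 kcal/mol, and the lower barrier is the vinyl member's.

At ωB97M-V/def2-TZVP the barrier is 7.5 kcal/mol for the vinyl member and 12.8 kcal/mol for the hydrogen member: the vinyl member has the lower one, by 5.3 kcal/mol.

Going from B3LYP-D3(BJ)/def2-SVP to ωB97M-V/def2-TZVP, the barrier of the vinyl member moves by +2.6 kcal/mol, that of the hydrogen member by +2.5 kcal/mol; with its sign, as the hydrogen member's barrier less the vinyl member's, the gap reads +5.4 kcal/mol and then +5.3 kcal/mol: a move of 0.1 kcal/mol.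

Taking the counted pairs of the class together, 38 pairs of 39 reactions, the median size of a barrier's move is 2.1 kcal/mol, that of a gap's move 0.2 kcal/mol; 0.6 kcal/mol or less holds for eight of ten gaps; among the 33 pairs with a called gap at B3LYP-D3(BJ)/def2-SVP the order is the same at ωB97M-V/def2-TZVP for 31, the other way round for none and too close to call for 2; the count holds this pair too.

With a further pair of the class in view, take the gap at B3LYP-D3(BJ)/def2-SVP as the estimate of the gap at ωB97M-V/def2-TZVP, usually to within 0.6 kcal/mol; a single barrier is another matter: its median move, 2.1 kcal/mol, is at least twice the gap's, 0.2 kcal/mol; what is counted is how the change of level carries through a pair, not the error of either level.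

The gap of this pair moves by 0.1 kcal/mol, which lies within the 0.6 kcal/mol of eight in ten; and the order stands: the lower barrier is the vinyl member's at B3LYP-D3(BJ)/def2-SVP and at ωB97M-V/def2-TZVP.

How often such an estimate holds was counted on some computed cases of the class; for further cases it may hold less often.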